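In the reaction as drawn, `C/[CH:7]=[CH:3]/[CH2:6][S@@:9](C)=[O:8]>>C[C@@H:7]([CH:3]=[CH2:6])[O:8][S:9]C`, a methyl group sits on C7, a second methyl group sits on S9, C3 and C7 each bear one hydrogen, and C6 bears two. The step drawn here, read from left to right, is a [2,3]-sigmatropic rearrangement of an allylic sulfoxide or selenoxide (the Mislow-Evans type). The reactant is an open-chain allylic methyl sulfoxide. Its chain runs from the methyl group to C7, on through a trans double bond to C3, and then to the methylene carbon C6, which is bonded to S9. As drawn, S9 is a stereocentre, carrying its methyl group, C6 and O8, and O8 is doubly bonded to it. Neither structure contains a ring or a formal charge. The reacting atoms are C7, C3, C6, S9 and O8, and at the saddle point these five form a ring. Between the two structures, the new bond C7-O8 forms and C6-S9 breaks. C3-C6 rises to a double bond, C7-C3 drops to a single bond, and S9-O8 drops to a single bond. The product is a methyl sulfenate ester. Its new carbon-oxygen bond ties the sulfur-bearing oxygen to C7, which now bears the methyl group, one hydrogen, O8 and the vinyl group and is a stereocentre as drawn; C6 is now a methylene end, and S9 bears O8 and its methyl group. Both barriers are electronic energies in the gas phase, counted from the reactant at its lowest located minimum, on geometries from B3LYP-D3(BJ)/def2-SVP. The barrier of this step: 11.5 kcal/mol at B3LYP-D3(BJ)/def2-SVP; 18.0 kcal/mol at B3LYP-D3(BJ)/def2-TZVP; the move, +6.5 kcal/mol. Among the 63 steps of its class computed alike the median move is +5.6 kcal/mol; between +2.4 kcal/mol and +6.9 kcal/mol lie eight of ten: this step lies inside that span. The barrier at B3LYP-D3(BJ)/def2-SVP with the class's median added came within 3.2 kcal/mol of the barrier at B3LYP-D3(BJ)/def2-TZVP in eight of ten or more of these steps: allow for as much on a next step of the class. For this step too the sum came within the allowance: 17.1 kcal/mol, 0.9 kcal/mol from its barrier at B3LYP-D3(BJ)/def2-TZVP; with nothing added the two barriers lie 6.5 kcal/mol apart; this step is itself among the 63 steps counted.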